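The bonds to make in `O=[C:1]=[CH:3]Cl.C1CC([CH:8]=[O:9])C1>>O=[C:1]1[C@H:3](Cl)[C@H:8](C2CCC2)[O:9]1` are C3-C8 and C1-O9; C3-C1 drops to a single bond, and C8-O9 drops to a single bond. The step drawn here, read from left to right, is a [2+2] cycloaddition of a ketene with a carbonyl compound to a beta-lactone. What are the two molecules you start from? On the left stands the ketene, `O=[C:1]=[CH:3]Cl`. Look at C1, its central carbon: it carries two double bonds, one to an oxygen atom that has no label and one to C3. C3 is the end of the ketene, and it bears one chlorine and one hydrogen. C1 bears no hydrogen at all. The carbonyl compound is an aldehyde, `C1CC([CH:8]=[O:9])C1`. Its C8 is double-bonded to O9, bears one hydrogen, and is attached to a cyclobutane ring, a saturated ring of four carbons. O9 carries nothing beyond its double bond to C8. Which end of the ketene goes to which end of the aldehyde? Read the labels: carbon goes to carbon in C3-C8, and the central ketene carbon goes to the aldehyde oxygen in C1-O9. No bond breaks outright in this step. And what is new in the product, `O=[C:1]1[O:9][C@@H:8](C2CCC2)[C@H:3]1Cl`? A four-membered ring of C1, C3, C8 and O9, the lactone ring. C1 is now its carbonyl carbon, with the unlabelled oxygen still double-bonded to it. C3 bears the chlorine and a hydrogen, C8 bears the cyclobutane ring and a hydrogen, and O9 is the ring oxygen. The product is drawn with a defined configuration at C3 and at C8. The geometries come from B3LYP-D3(BJ)/def2-SVP; the barriers, electronic energies in the gas phase, count from the separated molecules. At B3LYP/def2-SVP this step's barrier is 17.7 kcal/mol, at B3LYP-D3(BJ)/def2-SVP 12.1 kcal/mol: a move by -5.6 kcal/mol. That move has a median of -5.8 kcal/mol in its class (357 steps computed alike) and runs from -7.6 kcal/mol to -4.4 kcal/mol in eight of ten: this step lies inside that span. Add the class's median to a barrier at B3LYP/def2-SVP: in eight of ten or more of these steps the sum lay within 1.8 kcal/mol of the barrier at B3LYP-D3(BJ)/def2-SVP; on a next step of the class allow for as much. This step's own sum, 11.9 kcal/mol, misses its barrier at B3LYP-D3(BJ)/def2-SVP by 0.2 kcal/mol: within the allowance.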